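`O=C(C(F)(F)F)[C:8]#[N+:2][S-:7].FC(F)(F)[N:6]=[CH2:3]`

Notes to self on this step. C8-C3 and S7-N6 are the two bonds that have to be made, and nothing on the drawing breaks outright. C8-N2 is drawn triple on the left and double on the right, and C3-N6 drops to a single bond. The whole step as drawn: `O=C(C(F)(F)F)[C:8]#[N+:2][S-:7].FC(F)(F)[N:6]=[CH2:3]>>O=C(C(F)(F)F)[C:8]1=[N:2][S:7][N:6](C(F)(F)F)[CH2:3]1`. As drawn, from left to right, this step is a 1,3-dipolar cycloaddition of a nitrile sulfide to an imine. This way round is one of two ways in which these two partners could add; calculation alone does not settle which way such partners take in an experiment.

Go through the partners atom by atom. In `O=C([C:8]#[N+:2][S-:7])C(F)(F)F` the chain runs S7, N2, C8: sulfur carries the formal minus charge, N2 the formal plus, and C8 is bonded to a carbonyl carbon that bears a trifluoromethyl group. In `[CH2:3]=[N:6]C(F)(F)F` the methylene end is C3, doubly bonded to N6, and N6 carries a trifluoromethyl group. The two ends of the chain, C8 and S7, are the atoms that have to join C3 and N6: carbon to carbon, sulfur to nitrogen. The product `O=C([C:8]1=[N:2][S:7][N:6](C(F)(F)F)[CH2:3]1)C(F)(F)F` has a five-membered ring. Going round it from C8, the atoms are N2, S7, N6 and C3, and then C8 again. The carbonyl with its trifluoromethyl group stays on C8, and the other trifluoromethyl group stays on N6.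

Conventions for later: energies are given in electronic energy at B3LYP-D3(BJ)/def2-SVP in the gas phase and a barrier is counted from the complex of the two partners, unless something else is named. Also, by bond order is meant the Wiberg bond order in the IAO basis, by charge the IAO charge.

The two distances to follow are C8-C3 and S7-N6, each with its bond order: once 1% of the stretch of the path in which the bonds change lies behind, the electronic energy at B3LYP-D3(BJ)/def2-SVP in the gas phase has come to 5.3 kcal/mol above the complex of the two partners; C8-C3 measures 2.60 Å (bond order 0.06), S7-N6 measures 3.11 Å (0.04).

How high is the barrier? The calculation finds a barrier of 10.5 kcal/mol in electronic energy above the complex of the two partners at B3LYP-D3(BJ)/def2-SVP in the gas phase. Beside it stands a barrier of 11.7 kcal/mol in electronic energy above the complex of the two partners at ωB97M-V/def2-TZVP//B3LYP-D3(BJ)/def2-SVP in the gas phase.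

Where does the transition state lie? The transition state lies at 38% of the stretch of the path in which the bonds change.

How far have the bond changes come at the transition state? Judged by how far the bond changes have come at the transition state, 30% on average (under 40% early, over 60% late), the transition state is early; the per cent of the stretch says where it lies on the way, which is another measure. Along the path the bonds change in one stage.

N2 stays bonded to both C8 and S7 in the drawings on both sides, and C3 stays bonded to N6.

Now C8-C3 and S7-N6 once more, past the transition state: once 74% of the stretch of the path in which the bonds change lies behind, the electronic energy at B3LYP-D3(BJ)/def2-SVP in the gas phase has come to 7.3 kcal/mol below the complex of the two partners; C8-C3 measures 1.57 Å (bond order 0.91), S7-N6 measures 2.35 Å (0.63).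

At 74% of that stretch the path is not yet at its end: the energy there lies 22.6 kcal/mol above the minimum at the product end of the path. The step has a reaction energy that comes to -29.9 kcal/mol in electronic energy between the minima at the two ends of the path at B3LYP-D3(BJ)/def2-SVP in the gas phase. This step's reaction energy is better taken from ωB97M-V/def2-TZVP, which on the same geometries gives -43.9 kcal/mol.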